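`CC[O:1][C:8]1(C[Si](C)(C)C)[N:2]=[N:7]1>>CC[O:1][C:8]C[Si](C)(C)C.[N:2]#[N:7]`

`CC[O:1][C:8]1(COC(C)(C)C)[N:2]=[N:7]1>>CC[O:1][C:8]COC(C)(C)C.[N:2]#[N:7]`

The pair shown is made of two reactions of a single class: from left to right as drawn, a loss of dinitrogen from a diazirine to a carbene each time.

Both reactions keep the same core: a three-membered diazirine ring of one carbon and two nitrogens, with an ethoxy group and a methylene on the ring carbon. By label, the ring carbon is C8, the nitrogens are N2 and N7, and the ethoxy oxygen O1 is bonded to C8. The left-hand side of each reaction holds one molecule, the diazirine. The right-hand side holds two: the carbene, where C8 is bonded to O1 and the methylene carbon and to nothing else, and a separate molecule of dinitrogen made of N2 and N7. Two bonds are gone, C8-N2 and C8-N7, and the ring goes with them. N2-N7 is drawn double on the left-hand side and triple on the right-hand side, and that third bond between the nitrogens is what the right-hand side has that the left-hand side has not. The one group that is changed hangs on the methylene: trimethylsilyl in the trimethylsilyl member, tert-butoxy in the tert-butoxy member. On both sides it sits in that same place, one carbon removed from C8.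

At neither level is a structure relaxed again: reactants and products stand as optimised at B3LYP-D3(BJ)/def2-SVP; what is compared throughout is the electronic reaction energy in the gas phase; lower means further towards the negative; at 1.0 kcal/mol or less apart, two reaction energies are too close to call; either member's reaction energy is a difference between the separate, relaxed molecules of the two sides: right-hand side less left-hand side.

At B3LYP-D3(BJ)/def2-SVP the reaction energy of the trimethylsilyl member is 0.8 kcal/mol and that of the tert-butoxy member 3.9 kcal/mol; the two differ by 3.1 kcal/mol, with the trimethylsilyl member the lower.

Taken at ωB97M-V/def2-TZVP, the reaction energy is -5.5 kcal/mol in the trimethylsilyl member's case and -1.2 kcal/mol in the tert-butoxy member's; the difference comes to 4.3 kcal/mol, and the lower value belongs to the trimethylsilyl member.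

The difference, the tert-butoxy member's reaction energy less the trimethylsilyl member's, is itself a reaction energy: that of a formal exchange, the tert-butoxy member's reaction run forwards and the trimethylsilyl member's run backwards.

The shifts from B3LYP-D3(BJ)/def2-SVP to ωB97M-V/def2-TZVP are -6.3 kcal/mol (the trimethylsilyl member) and -5.1 kcal/mol (the tert-butoxy member); the difference reads +3.1 kcal/mol at B3LYP-D3(BJ)/def2-SVP and +4.3 kcal/mol at ωB97M-V/def2-TZVP and so changes by 1.2 kcal/mol.

From 78 reactions of this class 102 pairs were formed and counted: one reaction energy shifts by 6.2 kcal/mol and a pair's difference by 0.4 kcal/mol (median sizes); in eight pairs out of ten the difference changes by 0.9 kcal/mol at most; 64 pairs can be ranked at B3LYP-D3(BJ)/def2-SVP, and at ωB97M-V/def2-TZVP the ranking is unchanged in 55, reversed in none and lost, as too close, in 9; this pair was itself counted.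

On a further pair from this class, the difference at B3LYP-D3(BJ)/def2-SVP serves as the estimate at ωB97M-V/def2-TZVP, to within 0.9 kcal/mol eight times out of ten; the ranking is kept in 55 of 64 ranked pairs; one reaction energy alone shifts by 6.2 kcal/mol in the median, at least double the 0.4 kcal/mol of a difference; agreement between the two settings is counted; the accuracy of either level is a separate matter.

For this pair the rule is off by 1.2 kcal/mol, a miss outside the 0.9 kcal/mol that covers eight pairs in ten; and the trimethylsilyl member keeps the lower reaction energy from B3LYP-D3(BJ)/def2-SVP to ωB97M-V/def2-TZVP.

How often such an estimate holds was counted on some computed cases of the class; for further cases it may hold less often.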